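I start from one drawing: `C=C[N:4]=[N+:7]=[N-:2].C/[CH:8]=[CH:1]\C1OCCO1>>C=C[N:4]1[N:7]=[N:2][C@H:8](C)[C@@H:1]1C1OCCO1`. The forecaster thought of the azide adding across the carbon-carbon double bond. As drawn, from left to right, this step is a 1,3-dipolar cycloaddition of an azide to an alkene. Partner A is `C=C[N:4]=[N+:7]=[N-:2]`, which bears N2, N4 and N7, and partner B is `C/[CH:8]=[CH:1]\C1OCCO1`, which bears C1 and C8.

I read the atoms next and take them one at a time. N2 is the terminal nitrogen and N7 the central one. N4 carries the vinyl group. C8 carries a methyl group. C1 carries a five-membered ring with two oxygens. Two bonds must form: N4-C1 and N2-C8. C1-C8 drops to a single bond, and so does N4-N7. The new ring holds five atoms: N4, N7, N2, C8 and C1. That is all the drawing gives me.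

Now I follow the forecaster's line. The forecaster reasoned that the vinyl group on N4 would make the azide somewhat more willing to react. It judged that the methyl group and the acetal group would leave the double bond essentially unactivated. The forecaster reasoned that the azide would have to bend and that the alkene would have to give up its pi bond before much new bonding appeared. The forecaster inferred one figure for the barrier from those costs.

The lengths came from a second line of thought. The forecaster reasoned that N2 would be the more electrophilic end of the azide. It expected N2 to approach the methyl-bearing carbon C8. It expected N2-C8 to be the shorter forming bond at the transition state. It expected N4-C1 to be the longer one, with the acetal group on C1. The forecaster assumed that both forming bonds would still be long and that the alkene would be only partly pyramidalized. The forecaster concluded that the transition state would be central.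

I leave the forecast there and go to the calculation. I take the geometry of the saddle point now, one bond at a time. The optimised structure has N4-C1 measuring 2.17 Å at the transition state. The forecast of 2.30 Å for N4-C1 is 0.13 Å longer than the calculated value and counts as a hit. At the other new bond I find N2-C8 measuring 2.15 Å. The forecast of 2.15 Å for N2-C8 is exactly the calculated value and counts as a hit. I set the pair side by side: N4-C1 at the transition state, 2.17 Å, and N2-C8, 2.15 Å, are about the same. Next come N4-C1 measuring 1.47 Å at the product end of the path and N2-C8 measuring 1.49 Å.

Distances are one thing. I want a measure of bonding as well. Bond orders are Wiberg bond orders in the IAO basis and charges are IAO charges, at B3LYP-D3(BJ)/def2-SVP. The new bonds show an N4-C1 bond order of 0.29 at the transition state and an N2-C8 bond order of 0.35. The same structure holds a C1-C8 bond order of 1.53, an N4-N7 bond order of 1.40 and an N7-N2 bond order of 2.09. Now I ask how far along the path this point stands. N4-C1 has covered 31% of the way to its product bond order, and N2-C8 has covered 36% of the way to its product bond order. The two forming bonds have made 33% of their change in bond order on average. The blind forecast that the transition state would be central does not hold: the saddle point is early. Along the path the bonds change in one stage.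

Charge comes next, and I count it per molecule. Partner A has taken up 0.08 e of charge at the transition state, and partner B has given up 0.08 e of charge at the transition state.

Only now do I turn to energy. What follows is electronic energy at ωB97M-V/def2-TZVP on geometries from B3LYP-D3(BJ)/def2-SVP in the gas phase, with each barrier counted from the separated molecules, wherever nothing else is named. I begin with the two ends of the path, and the step comes out with a -35.5 kcal/mol reaction energy at ωB97M-V/def2-TZVP//B3LYP-D3(BJ)/def2-SVP in the gas phase, in electronic energy, between the separate, relaxed molecules of the two sides. Then I open up the climb into its parts. Partner A carries an electronic distortion energy of partner A of 21.2 kcal/mol at B3LYP-D3(BJ)/def2-SVP in the gas phase. Partner B carries an electronic distortion energy of partner B of 6.9 kcal/mol at B3LYP-D3(BJ)/def2-SVP in the gas phase. Between them stands an electronic interaction energy of -17.4 kcal/mol between the two distorted partners at the transition state at B3LYP-D3(BJ)/def2-SVP in the gas phase. The 21.2 kcal/mol of electronic energy to distort partner A, the 6.9 kcal/mol of electronic energy to distort partner B and the electronic interaction energy of -17.4 kcal/mol between them add up to the barrier of 10.7 kcal/mol in electronic energy above the separated molecules at B3LYP-D3(BJ)/def2-SVP in the gas phase.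

One number remains, the height I came for. The calculation lands on a barrier of 18.3 kcal/mol at ωB97M-V/def2-TZVP//B3LYP-D3(BJ)/def2-SVP in the gas phase, in electronic energy, above the separated molecules. The blind forecast of 22.0 kcal/mol for the barrier in electronic energy above the separated molecules at ωB97M-V/def2-TZVP//B3LYP-D3(BJ)/def2-SVP in the gas phase lies 3.7 kcal/mol over the calculated value.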